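`CC(=O)O[C:2](=[CH2:5])[CH2:8][CH2:3][C:6](OC(C)=O)=[CH2:4]`

Student: When people quote the barrier of a step, which number do they mean?

Tutor: Begin with the bonds that have to be made and broken, C5-C4 and C8-C3, and read them off the step as drawn: `CC(=O)O[C:2](=[CH2:5])[CH2:8][CH2:3][C:6](OC(C)=O)=[CH2:4]>>CC(=O)O[C:2]([CH2:5][CH2:4][C:6](OC(C)=O)=[CH2:3])=[CH2:8]`. C5-C4 forms between the two methylene ends, and C8-C3 breaks between the two methylene groups of the chain. C2-C8 rises to a double bond, and so does C3-C6. C5-C2 drops to a single bond, and C6-C4 drops to a single bond. Each of C2 and C6 carries the oxygen of an ester group on both sides of the arrow. Follow the atoms round: C5, C2, C8, C3, C6 and C4 make a chain whose two ends join up. At the saddle point these six atoms form a ring, and it has the chair shape.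

As drawn, from left to right, this step is a Cope rearrangement. The molecules on the two sides of this step are the same, though atoms have changed places: the step is degenerate.

What is open, then? How high does the saddle point lie? From which point is that height counted? And how far does the number move when the level of theory or the medium changes? Each question needs a convention before it has a number: unless something else is named, an energy here is an electronic energy at ωB97M-V/def2-TZVP on geometries from B3LYP-D3(BJ)/def2-SVP in the gas phase and a barrier is counted from the reactant at its lowest located minimum. On that footing the saddle point comes out with a barrier of 41.1 kcal/mol above the reactant at its lowest located minimum, in electronic energy at ωB97M-V/def2-TZVP//B3LYP-D3(BJ)/def2-SVP in the gas phase. That is one correct answer to your question, and the same saddle point has others.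

Take the starting point now. The minimum at the reactant end of the path is a starting point of its own. Taken from there, the same saddle point has a barrier of 39.0 kcal/mol above the minimum at the reactant end of the path, in electronic energy at ωB97M-V/def2-TZVP//B3LYP-D3(BJ)/def2-SVP in the gas phase.

Then the level. The geometries stay as they are, and only the energy on them is worked out anew. The barrier in electronic energy above the reactant at its lowest located minimum in the gas phase, always with the saddle point and the minima on both sides as optimised at B3LYP-D3(BJ)/def2-SVP, comes to 35.5 kcal/mol at B3LYP-D3(BJ)/def2-SVP, 34.4 kcal/mol at B3LYP-D3(BJ)/6-31G(d), 34.9 kcal/mol at B3LYP-D3(BJ)/def2-TZVP, 40.7 kcal/mol at ωB97X-D/6-311+G(d,p) and 41.1 kcal/mol at ωB97M-V/def2-TZVP. Each of these can also be set against the level that made the geometries. Taking them in turn, in electronic energy in the gas phase, the change from B3LYP-D3(BJ)/def2-SVP to B3LYP-D3(BJ)/6-31G(d)//B3LYP-D3(BJ)/def2-SVP lowers the barrier, counted from the reactant at its lowest located minimum, by 1.1 kcal/mol. Next, in electronic energy in the gas phase, the change from B3LYP-D3(BJ)/def2-SVP to B3LYP-D3(BJ)/def2-TZVP//B3LYP-D3(BJ)/def2-SVP moves the barrier, counted from the reactant at its lowest located minimum, by 0.6 kcal/mol: the two values count as about the same. Then, in electronic energy in the gas phase, the change from B3LYP-D3(BJ)/def2-SVP to ωB97X-D/6-311+G(d,p)//B3LYP-D3(BJ)/def2-SVP raises the barrier, counted from the reactant at its lowest located minimum, by 5.2 kcal/mol.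

Last comes the medium, with a continuum of solvent put round the molecule. Take acetonitrile: at B3LYP-D3(BJ)/def2-SVP, in electronic energy, a conductor-like polarizable continuum model of acetonitrile in place of the gas phase moves the barrier, counted from the reactant at its lowest located minimum, by 0.9 kcal/mol: the two values count as about the same, and at B3LYP-D3(BJ)/def2-SVP, in electronic energy, the SMD (solvation model based on density) continuum model of acetonitrile in place of the gas phase moves the barrier, counted from the reactant at its lowest located minimum, by 0.8 kcal/mol: the two values count as about the same. Take toluene: at B3LYP-D3(BJ)/def2-SVP, in electronic energy, a conductor-like polarizable continuum model of toluene in place of the gas phase moves the barrier, counted from the reactant at its lowest located minimum, by 0.5 kcal/mol: the two values count as about the same, and at B3LYP-D3(BJ)/def2-SVP, in electronic energy, the SMD (solvation model based on density) continuum model of toluene in place of the gas phase moves the barrier, counted from the reactant at its lowest located minimum, by 0.3 kcal/mol: the two values count as about the same.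

Where does the step lead? The path has a reaction energy that comes to 0.0 kcal/mol between the minima at the two ends of the path, in electronic energy at B3LYP-D3(BJ)/def2-SVP in the gas phase. The step ends on a reaction energy that comes to 0.0 kcal/mol between the minima at the two ends of the path, in electronic energy at ωB97M-V/def2-TZVP//B3LYP-D3(BJ)/def2-SVP in the gas phase.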